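`Br[c:4]1o[cH:1][cH:9][cH:5]1.C/[CH:6]=[CH:3]/C#N`

Bromine sits on C4 of the furan `Br[c:4]1o[cH:1][cH:9][cH:5]1`, right beside the ring oxygen, and a cyano group sits on C3 of the alkene `C/[CH:6]=[CH:3]/C#N`, whose other alkene carbon, C6, carries a methyl group. The product as drawn is `C[C@H:6]1[C@:4]2(Br)O[C@@H:1]([CH:9]=[CH:5]2)[C@@H:3]1C#N`. As drawn, from left to right, this step is a Diels-Alder reaction.

In the furan, the ring oxygen links C4 to C1, and C1 carries a hydrogen, as do C5 and C9, the two carbons on the far side of the ring. As drawn, C4-C5 and C9-C1 are the ring's double bonds, joined by the single bond C5-C9. In the nitrile, C6 and C3 each carry one hydrogen, and the methyl and cyano groups stand trans across the double bond C6-C3. Two bonds form: C4-C6 joins the bromine-bearing carbon to the methyl-bearing carbon, and C1-C3 joins the hydrogen-bearing carbon next to the oxygen to the cyano-bearing carbon. C4-C5, C9-C1 and C6-C3 each drop to a single bond, and C5-C9 rises to a double bond. The carbon-bromine bond, both carbon-oxygen bonds and the cyano group stay intact. New in the product is a six-membered carbocycle of C4, C5, C9, C1, C3 and C6, with the oxygen now bridging C4 and C1. C4 is a saturated carbon bearing bromine and the bridge, C1 a saturated carbon bearing hydrogen and the bridge, C6 a saturated carbon bearing methyl, and C3 a saturated carbon bearing cyano.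

Electronic energies in the gas phase, barriers from the separated molecules; both levels on geometries from B3LYP-D3(BJ)/def2-SVP. -10.0 kcal/mol: by so much this step's barrier moves from B3LYP/def2-SVP, 27.7 kcal/mol, to B3LYP-D3(BJ)/def2-SVP, 17.7 kcal/mol. Over 3,831 steps of the class, computed alike, that change has a median of -10.5 kcal/mol; its middle eight tenths run from -12.3 kcal/mol to -9.0 kcal/mol: this step lies inside that span. Add the class's median to a barrier at B3LYP/def2-SVP: in eight of ten or more of these steps the sum lay within 1.8 kcal/mol of the barrier at B3LYP-D3(BJ)/def2-SVP; on a next step of the class allow for as much. This step's own sum, 17.2 kcal/mol, misses its barrier at B3LYP-D3(BJ)/def2-SVP by 0.5 kcal/mol: within the allowance.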